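Bonds to make and break, straight off the drawing: `C/[N:9]=[C:2](\c1ccc(-c2ncco2)cc1)[N:8]=[N+:6]=[N-:4]>>C[n:9]1[c:2](-c2ccc(-c3ncco3)cc2)[n:8][n:6][n:4]1`. The step drawn here, read from left to right, is an azide-tetrazole ring closure. N9-N4 is the new bond, and it is the one bond that forms. No bond breaks.

Left side: an open-chain imidoyl azide. C2 is the hub. It carries a double bond to N9, a single bond to N8 and a benzene ring. N9 is an imine nitrogen, and its other substituent is a methyl group. The azide chain runs N8, N6, N4, drawn with double bonds along it, a formal plus charge on N6 and a formal minus charge on N4. N4 is the end of the chain, bonded to N6 alone. Along the left-hand skeleton, C2, N8 and N6 stand between N9 and N4. The benzene ring is para-substituted: C2 sits at one position, and opposite it sits an oxazole ring, joined through the carbon between its nitrogen and its oxygen.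

Right side: a tetrazole with no formal charges. Its ring is five-membered, with one carbon and four nitrogens. That ring runs N9, C2, N8, N6, N4 and back to N9, with the new bond as its last link. The methyl group is on N9, and the benzene ring is on the neighbouring C2. N8, N6 and N4 carry no substituent. N9-C2, a double bond on the left, and C2-N8, a single bond on the left, are both bonds of the ring on the right.

Electronic energies in the gas phase are used throughout; each reaction energy is taken between the reactant and the product, each at its lowest located minimum; one set of geometries, optimised at B3LYP-D3(BJ)/def2-SVP, serves both levels. For this step the calculation gives a reaction energy of -20.8 kcal/mol at M06-2X/def2-TZVP and of -23.4 kcal/mol at ωB97M-V/def2-TZVP, a shift of -2.6 kcal/mol. In this class, with 401 steps counted, the shift has its median at -2.4 kcal/mol; -2.9 kcal/mol to -2.2 kcal/mol holds eight of ten; among those counted, this step lies inside that span. As to a further step of the class, the reaction energy at ωB97M-V/def2-TZVP is estimated as the one at M06-2X/def2-TZVP less 2.4 kcal/mol, usually to within 0.5 kcal/mol, that span's farthest reach from its median; the margin tells how well the one level can stand in for the other in this class, not how accurate either is. For this step the rule yields -20.8 kcal/mol less 2.4 kcal/mol, that is -23.2 kcal/mol; at ωB97M-V/def2-TZVP the calculation gives -23.4 kcal/mol; the two values lie 0.2 kcal/mol apart, inside the margin.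

How often such an estimate holds was counted on some computed cases of the class; for further cases it may hold less often.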